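On the board we have this step: `[Ni:2]([Cl:1])([CH2:6][CH2:4]c1cnc(cc1)/C=C/S(=O)(=O)c1ccccc1Cl)<-[P:5](C(C)C)(C(C)C)C(C)C>>[NiH:2]<-1([Cl:1])(<-[CH2:6]=[CH:4]1c1cnc(/C=C/S(c2c(cccc2)Cl)(=O)=O)cc1)<-[P:5](C(C)C)(C(C)C)C(C)C`. We begin at the far end, where a chlorophenyl ring sits on a sulfone; the sulfone carries a vinyl link, the vinyl link leads to a pyridine ring, and that ring hangs on C4, which bonds to C6, and C6 bonds to Ni2. The ligands of Ni2 at the start include triisopropylphosphine and chloride. What happens here is the loss of a beta hydrogen from a nickel alkyl to the metal. As the drawing has it, Ni2-H4 forms while C4-H4 breaks; C4 joins Ni2 as part of the bound alkene. A neural network potential named OrbMol v2 gave the energies and geometries. The drawing omits it, but at the start H4 and C4 are already held by Ni2, an agostic contact.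

The forecaster was given the structures, the type of step, the method and a remark on the start, and no number. The forecaster read the start as a neutral nickel alkyl already folded toward its product, with much of the climb paid for and only a short slide of H4 onto the metal left to go. It reasoned that a fairly electrophilic metal carrying a single donor phosphine and a chloride welcomed a hydride, and that compact first-row nickel reached the needed geometry easily. It saw C6 and P5 as an uncomfortable pair of strong donors across the metal, and took the move toward an alkene as relief that lowered the barrier. The electron-poor pyridine ring on C4 seemed to make H4 a little reluctant to leave as hydride, though the developing alkene gained from conjugation with that ring. It judged the large phosphine harmless, the alkyl being folded in already and the aryl group free to turn away. The remaining cost, it judged, came from losing the agostic hold and rotating the alkene unit, and it pictured Ni2-H4 at the saddle as nearly formed, between the agostic contact and a finished hydride.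

Now we turn to the calculation and write its lengths on the board, beginning at the hydrogen. C4-H4 is 1.23 Å in the first minimum, and in the first minimum Ni2-C4 reads 2.11 Å. How far has H4 travelled toward Ni2? Ni2-H4 is 1.44 Å at the saddle point, against 1.60 Å in the first minimum and 1.43 Å in the second minimum. For Ni2-H4 at the transition state the guess came to 1.50 Å, 0.06 Å too long. The saddle-point length of C4-H4 is left out, as the method fixes it less well. How do the carbon bonds respond as the hydrogen moves over? Ni2-C6 moves from 1.88 Å in the first minimum to 2.00 Å in the transition structure, and C6-C4 comes to 1.40 Å at the transition state, against 1.47 Å in the first minimum and 1.36 Å in the second minimum. We follow the other ligands around the metal. Ni2-P5 passes from 2.27 Å in the first minimum to 2.21 Å in the transition structure and to 2.15 Å in the second minimum. Ni2-Cl1 passes from 2.17 Å through 2.22 Å at the transition state to 2.24 Å. On Ni2, C6 lies opposite P5 at the start and the former H4 opposite Cl1 at the end, and no rearranged form was calculated. All three points were computed with paired spins, as a singlet. OrbMol v2 was fitted to ωB97M-V/def2-TZVPD; a small network taught at that level on similar steps corrected the electronic energies. Now we start the energy column on the board. Electronic energies include no zero-point energy, and a hydrogen moves in this step. The measure is gas-phase electronic energy, from the starting minimum. The forward step meets a barrier that comes to 2.8 kcal/mol. The barrier is that of one initial conformer. The forecast of 5.0 kcal/mol for the barrier turned out 2.2 kcal/mol too high. End minus start comes to 0.6 kcal/mol, and the two count as level. One barrier of the step, forward or back, lies near the error of the method. Only this step of the cycle was computed.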